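`F/[CH:8]=[CH:7]/[CH:1]=[CH2:2].C1CC1[CH:9]=[O:6]`

Two bonds have to be made here: C2-C9 forms between the methylene end of the diene and the carbonyl carbon of the aldehyde, and C8-O6 forms between the fluorine-bearing end of the diene and the carbonyl oxygen. Three double bonds of the starting materials are given up: C2-C1 drops to a single bond, C7-C8 drops to a single bond, and C9-O6 drops to a single bond. C1-C7, the single bond in the middle of the diene, rises to a double bond. Nothing leaves either molecule, and every atom of the two reactants is found in the product.

The diene is `C=C/C=C/F`, with labels `F/[CH:8]=[CH:7]/[CH:1]=[CH2:2]`: an open chain of four carbons running C8, C7, C1, C2. C8 carries the fluorine and one hydrogen, C7 and C1 carry one hydrogen each, and C2 is an unsubstituted methylene end. As drawn, the fluorine and C1 stand trans across the terminal double bond. The aldehyde is `O=CC1CC1`, with labels `C1CC1[CH:9]=[O:6]`. Its carbonyl carbon C9 carries one hydrogen, the doubly bonded O6 and a cyclopropyl group, a three-membered carbon ring attached through one of its carbons.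

The product is `F[C@@H]1C=CC[C@H](C2CC2)O1`, with labels `F[C@@H:8]1[CH:7]=[CH:1][CH2:2][C@H:9](C2CC2)[O:6]1`. Its six-membered ring runs C8, C7, C1, C2, C9, O6 and back to C8: five carbons and one oxygen. The ring has one double bond, joining the two inner carbons of the original diene. The fluorine stays on C8, which now also bears the ring oxygen. The cyclopropyl group stays on C9, intact, and C9 is bonded to O6 and to the ring methylene C2. The ring oxygen thus stands between the two substituted carbons, and each of these is a stereocentre as drawn.

For this reaction's class there is a card, counted over 33 reactions that we computed ourselves; as drawn, each is a hetero-Diels-Alder reaction of a diene with a heterodienophile, and each has a path that joins its two ends; all of them are computed here along the path that takes the endo approach, and pair butadiene or a 1-substituted open-chain diene with an aliphatic aldehyde. Energies are electronic energies at ωB97M-V/def2-TZVP//B3LYP-D3(BJ)/def2-SVP in the gas phase; a barrier counts from the separated molecules. The card's median barrier is 26.2 kcal/mol, and eight of ten of its barriers lie between 22.6 kcal/mol and 29.4 kcal/mol. How far such an estimate carries, the members show: left out in turn and given the median of the others, they are missed by 2.4 kcal/mol on the mean; for 55% of them the estimate lies within two kcal/mol. For this reaction the estimate, the median of the other members, is 26.4 kcal/mol. Computed for this reaction itself, the barrier is 25.2 kcal/mol. Among the card's barriers this one lies inside the span that holds eight of ten. The estimate is 1.2 kcal/mol too high; this miss is smaller than the card's mean error, 2.4 kcal/mol. At the saddle point, for C2-C9 eight of ten of the card's reactions have 1.99 Å to 2.15 Å, the card estimates 2.06 Å, and the calculation gives 2.06 Å; for C8-O6 eight of ten of the card's reactions have 1.87 Å to 2.05 Å, the card estimates 1.97 Å, and the calculation gives 2.00 Å. By how far its bonds have changed, this is an early transition state.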